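For the step `C[C:3](/[CH:4]=[C:2](/c1cccc(Cl)c1)[CH:6]=[CH2:8])=[C:9]=O>>C[C:3]1=[CH:4][C:2](c2cccc(Cl)c2)=[CH:6][CH2:8][C:9]1=O`, which bonds change, where does the transition state lie, how high is the barrier and where does the step end?

C9 is the central carbon of the ketene, bonded to oxygen and to C3, and C3 also carries a methyl group. C4 bears one hydrogen and links C3 to C2. C2 carries the chlorophenyl ring and the vinyl arm, and C8, at the end of that arm, is a bare methylene end.

The step drawn here, read from left to right, is a six-electron ring closure of a dienylketene to a cyclohexa-2,4-dienone.

The drawn product holds a six-membered ring. C9-C8 forms and closes it. In the same step C9-C3, C4-C2 and C6-C8 each drop to a single bond, while C3-C4 and C2-C6 each rise to a double bond. Two questions stand open: what charges do the two meeting atoms carry, and how far has each bond travelled at the transition state?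

By bond order is meant the Wiberg bond order in the IAO basis, by charge the IAO charge, at B3LYP-D3(BJ)/def2-SVP.

The calculation places 0.43 e on C9 at the reactant end of the path and -0.28 e on C8. Next come 0.39 e on C9 at the transition state and -0.32 e on C8.

How close are the two ends at the saddle point? The optimised structure has C9-C8 at 2.23 Å, and the new bond ends as C9-C8 at 1.52 Å at the product end of the path. Its bond order gives the same atoms as C9-C8 with a bond order of 0.26 at the transition state, and C9-C8 stands at 25% of its change in bond order. The bonds that lose double-bond character appear as C6-C8 with a bond order of 1.64, C9-C3 with a bond order of 1.43 and C4-C2 with a bond order of 1.50. The two that gain it appear as C3-C4 with a bond order of 1.28 and C2-C6 with a bond order of 1.20.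

Where does this structure lie between reactant and product? The saddle point is early. Does any intermediate interrupt the way there? The path runs in one stage.

How high is the climb? The level is M06-2X/def2-TZVP//B3LYP-D3(BJ)/def2-SVP in the gas phase and the energies are given in electronic energy, unless something else is named; a barrier is counted from the minimum at the reactant end of the path. In the calculation, keeping the structures of the saddle point and of the minima on both sides as B3LYP-D3(BJ)/def2-SVP gave them, the barrier in electronic energy above the minimum at the reactant end of the path in the gas phase is 6.3 kcal/mol at B3LYP-D3(BJ)/def2-SVP, 7.3 kcal/mol at B3LYP-D3(BJ)/def2-TZVP, 9.0 kcal/mol at M06-2X/6-31G(d), 10.1 kcal/mol at ωB97X-D/6-311+G(d,p) and 10.2 kcal/mol at M06-2X/def2-TZVP.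

Does a surrounding continuum change the picture? By the calculation, going from the gas phase to the SMD (solvation model based on density) continuum model of acetonitrile at B3LYP-D3(BJ)/def2-SVP, in electronic energy, moves the barrier, counted from the minimum at the reactant end of the path, by 0.7 kcal/mol, which counts as about the same.

Where does the step end? The ring closure finishes with a reaction energy in electronic energy between the minima at the two ends of the path at M06-2X/def2-TZVP//B3LYP-D3(BJ)/def2-SVP in the gas phase that comes to -31.6 kcal/mol.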